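The forecaster could see the structures, the bonds that change, the level and the medium. It saw no number of the calculation. I start where it started, with the drawing: `C=[C:8]1C[C:2](N)=[CH:1][NH:7]1>>[H]/[N:7]=[CH:1]/[C:2]1(N)C[C:8]1=C`.

I read the left side. The ring has five atoms: C8, a methylene carbon, C2, C1 and N7. C8 carries an exocyclic methylene group. C2 carries the amino group and a double bond to C1. N7 is bonded to C1 and to C8, and it keeps one hydrogen. Now the right side. A three-membered ring joins C2, C8 and the ring methylene carbon. C8 keeps its exocyclic methylene group. C2 keeps the amino group and now bears C1 as an imine carbon. I commit to the bond changes. C2-C8 forms and N7-C8 breaks. N7-C1 rises to a double bond, and C2-C1 drops to a single bond.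

Now the forecast. The forecaster reasoned that the step would be markedly uphill. It expected a nearly relaxed five-membered ring to give way to a three-membered one. The forecaster concluded that the transition state would resemble the product and lie late. It expected the forming C2-C8 bond to be fairly short at that point. It expected the breaking N7-C8 bond to be substantially stretched. The forecaster argued that a strong carbon-nitrogen single bond would have to break. It thought that much of the price of the small ring would be paid in advance. It reasoned that both costs would go into the barrier.

Now the calculation. Before any energy I fix the frame: barriers are counted from the minimum at the reactant end of the path; unless something else is named they are given in electronic energy, in the gas phase, at ωB97M-V/def2-TZVP//B3LYP-D3(BJ)/def2-SVP. I go to the climb. Keeping the structures of the saddle point and of the minima on both sides as B3LYP-D3(BJ)/def2-SVP gave them, the barrier in electronic energy above the minimum at the reactant end of the path in the gas phase is 80.5 kcal/mol at B3LYP-D3(BJ)/def2-SVP, 84.5 kcal/mol at M06-2X/def2-TZVP and 84.5 kcal/mol at ωB97M-V/def2-TZVP. The blind forecast of 50.0 kcal/mol for the barrier in electronic energy above the minimum at the reactant end of the path at ωB97M-V/def2-TZVP//B3LYP-D3(BJ)/def2-SVP in the gas phase was 34.5 kcal/mol too low. Next, the whole step. The calculation has a 31.1 kcal/mol reaction energy in electronic energy between the minima at the two ends of the path at ωB97M-V/def2-TZVP//B3LYP-D3(BJ)/def2-SVP in the gas phase.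

On to the geometry, and the new bond. The optimised structures have a C2-C8 distance of 1.48 Å at the product end of the path and a C2-C8 distance of 2.19 Å at the transition state. The forecast of 2.10 Å for C2-C8 was 0.09 Å too short, which counts as a hit. I take the other bond. Along the path I find an N7-C8 distance of 1.40 Å at the reactant end of the path and an N7-C8 distance of 2.36 Å at the transition state. The forecast of 2.00 Å for N7-C8 was 0.36 Å too short.

Next I ask how far each bond has come. By bond order is meant the Wiberg bond order in the IAO basis, by charge the IAO charge, at B3LYP-D3(BJ)/def2-SVP. The saddle point has a bond order of 0.33 for C2-C8 at the transition state and a bond order of 0.30 for N7-C8. The two bonds at C1 show a bond order of 1.63 for N7-C1 and a bond order of 1.29 for C2-C1. I set the nitrogen beside itself along the path: the calculation has N7 with a charge of -0.31 e at the reactant end of the path and N7 with a charge of -0.47 e at the transition state. Now the progress, bond by bond. C2-C8 stands at 35% of its change in bond order. N7-C8 stands at 76% of its change in bond order. Along the path N7-C8 changes before C2-C8, and along the path the bonds change in one stage. The two forming and breaking bonds have made 55% of their change in bond order on average at the transition state. The blind forecast that the transition state would be late does not hold: the saddle point is central.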